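What happens to the bonds, one by one, in this reaction: `CCC[C:1]1=[C:3](OC)[CH2:5][S:9](=O)(=O)[CH2:6]1>>CCC[C:1]([C:3](OC)=[CH2:5])=[CH2:6].O=[S:9]=O`?

Start with what has to be broken and made. C5-S9 breaks and C6-S9 breaks, and those are the two bonds lost outright. Between atoms that were unbonded at the start, nothing new forms. The remaining changes lie among the four carbons: C5-C3 rises to a double bond, C1-C6 rises to a double bond, and C3-C1 drops to a single bond.

Now read the starting molecule, `CCC[C:1]1=[C:3](OC)[CH2:5][S:9](=O)(=O)[CH2:6]1`, atom by atom. Its ring has five members, four of them carbon and one sulfur. C1 and C3 are joined by the double bond of the ring. C1 carries a propyl chain and C3 carries a methoxy group. C5 is a methylene carbon attached to C3, and C6 is a methylene carbon attached to C1. S9 joins those two methylene carbons and bears two oxygens.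

Then read the other side of the arrow. S9 leaves with both of its oxygens as `O=S=O`. What remains is `[CH2:6]=[C:1](CCC)[C:3](=[CH2:5])OC`, where C5, C3, C1 and C6 form an open chain of four carbons. That chain has a double bond at each end, C5-C3 and C1-C6, and the single bond C3-C1 links them. In the drawing, the methoxy group stays on C3 and the propyl chain stays on C1.

As drawn, from left to right, this step is a cheletropic loss of sulfur dioxide from a 3-sulfolene to a diene.

That leaves three things open. Where along the path does the transition state lie? How high is it? And do C5-S9 and C6-S9 change together or one after the other?

A word on the terms we will use: what follows is electronic energy at B3LYP-D3(BJ)/def2-SVP in the gas phase wherever nothing else is named, with each barrier counted from the minimum at the reactant end of the path. By bond order is meant the Wiberg bond order in the IAO basis.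

Begin with the two carbon-sulfur bonds that hold S9 in the ring. 1% into the stretch of the path in which the bonds change, the electronic energy at B3LYP-D3(BJ)/def2-SVP in the gas phase stands at 4.9 kcal/mol above the minimum at the reactant end of the path; C5-S9 is 1.86 Å long (bond order 0.71), C6-S9 is 1.87 Å long (0.72).

The next place to look is the top of the climb. Where on the stretch does it come? The transition state comes at 50% of the stretch of the path in which the bonds change. Judged by how far the bond changes have come, the transition state is central.

How high is that top? The climb comes out as a 16.4 kcal/mol barrier in electronic energy above the minimum at the reactant end of the path at B3LYP-D3(BJ)/def2-SVP in the gas phase. Beside it stands a 30.8 kcal/mol barrier in electronic energy above the minimum at the reactant end of the path at ωB97M-V/def2-TZVP//B3LYP-D3(BJ)/def2-SVP in the gas phase.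

Now take up the question of sequence, and keep your eye on the two bonds to S9. Along the path the bonds change in one stage. To place each of the two bonds on the stretch, C6-S9 is half changed at 45% of the stretch of the path in which the bonds change, and C5-S9 is half changed at 59% of that stretch.

Look at S9 once more, at a point where the stretch has nearly run out. How much bonding does it keep to C5 and to C6 there? 97% into the stretch of the path in which the bonds change, the electronic energy at B3LYP-D3(BJ)/def2-SVP in the gas phase stands at 4.2 kcal/mol above the minimum at the reactant end of the path; C5-S9 is 2.57 Å long (bond order 0.15), C6-S9 is 2.85 Å long (0.05). At 97% of that stretch the path is not yet at its end: the energy there lies 9.4 kcal/mol above the minimum at the product end of the path. For the whole step the calculation finds a -5.2 kcal/mol reaction energy in electronic energy between the minima at the two ends of the path at B3LYP-D3(BJ)/def2-SVP in the gas phase. Oxidised sulfur needs a larger basis than def2-SVP. This step's reaction energy is better taken from ωB97M-V/def2-TZVP, which on the same geometries gives +10.1 kcal/mol. In electronic energy the step is therefore uphill, not downhill.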